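The groups at the reacting atoms can be read from `C[C:7]([CH3:10])=[CH:1][CH-:3][N+:2]#[C:9]c1ccc(F)cc1>>C[C:7](=[CH2:10])/[CH:1]=[CH:3]\[N:2]=[CH:9]\c1ccc(F)cc1`. As drawn, from left to right, this step is a [1,6] shift of hydrogen from a methyl group, cis to the dipole on the far carbon of the vinyl group, to the nitrile carbon of a C-vinyl nitrile ylide, giving a 2-azatriene. At C9 of the reactant sits an aryl ring with a fluorine para to the point of attachment, and C9 carries no hydrogen. C9 is triply bonded to N2, which bears the positive charge; N2 is bonded to C3, a CH carbon bearing the negative charge. C3 is joined to C1, a CH carbon doubly bonded to C7. C7 bears two methyl groups, one of them C10, which holds H10. The hydrogen H10 passes from C10 to C9: H10-C10 breaks and H10-C9 forms. In the drawing of the product, C10-C7 rises to a double bond, C7-C1 drops to a single bond and C1-C3 rises to a double bond. C10 is now a methylene end on C7, and C9 is a CH carbon with a double bond to N2. The product is drawn neutral, with neither formal charge on N2 or C3. Every structure stays as optimised in the gas phase; a solvent model changes the energy alone; as its zero a barrier has the reactant at its lowest located minimum; barriers are told in electronic energy, at B3LYP-D3(BJ)/def2-SVP. In the gas phase this step's barrier is 12.6 kcal/mol; in a conductor-like polarizable continuum model of acetonitrile it is 13.8 kcal/mol, and the shift is +1.2 kcal/mol. In the class as counted, 166 steps, the median shift of the barrier is +1.2 kcal/mol; eight of ten lie between +0.8 kcal/mol and +1.5 kcal/mol; this step, itself counted, lies within that span. With a further step of the class in view, the class's rule gives that step's barrier in the conductor-like model of acetonitrile as the one in the gas phase plus 1.2 kcal/mol, plus or minus 0.4 kcal/mol, the span's greatest distance from the median; the margin speaks of the shift alone and leaves open whether the continuum model is right. Put to this step, the rule gives 12.6 kcal/mol plus 1.2 kcal/mol, or 13.8 kcal/mol: to the tenth the barrier computed in the conductor-like model of acetonitrile; had nothing been added, 1.2 kcal/mol would lie between the two.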